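`C[C:6]([CH:8]=[CH2:4])=[CH2:9].C[C:5]([N+](=O)[O-])=[CH2:1]>>C[C:6]1=[CH:8][CH2:4][C@:5](C)([N+](=O)[O-])[CH2:1][CH2:9]1`

`Cl[C:6]([CH:8]=[CH2:4])=[CH2:9].C[C:5]([N+](=O)[O-])=[CH2:1]>>C[C@@:5]1([N+](=O)[O-])[CH2:4][CH:8]=[C:6](Cl)[CH2:9][CH2:1]1`

As drawn, from left to right, either reaction is a Diels-Alder reaction.

One thing differs between the two structures: the group on C6, a methyl group in the methyl member and a chlorine atom in the chloro member. The partner that bears this group is a diene: C9, C6, C8 and C4 make an open chain of four carbons, with a double bond at each end, C6-C9 and C4-C8, and the single bond C8-C6 in the middle. The other partner, the same in both members, is an alkene with the double bond C5-C1. C1 is a bare methylene end, and C5 carries a methyl group and a nitro group. Note to self: that second methyl group stays on C5 and is not the one that varies.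

In both reactions, two bonds form, C4-C5 and C9-C1, and nothing breaks outright. C4-C8, C6-C9 and C5-C1 each drop to a single bond, and C8-C6 rises to a double bond. C6 takes no new bond. It sits right next to C9, which does.

Each product is a six-membered carbon ring, C6, C8, C4, C5, C1, C9, with its one double bond at C8-C6. The varied group stays on C6, and C5 keeps its methyl and nitro groups.

The zero of both barriers is the separated molecules; no structure is optimised anew in the solvent model: the geometries are the gas-phase ones; the numbers compared are electronic energies at B3LYP-D3(BJ)/def2-SVP; gaps of 1.0 kcal/mol or less are left uncalled.

In the gas phase the barrier is 8.8 kcal/mol for the methyl member and 10.0 kcal/mol for the chloro member; the methyl member's is the lower by 1.2 kcal/mol.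

In a conductor-like polarizable continuum model of toluene, the methyl member has a barrier of 8.5 kcal/mol and the chloro member one of 9.4 kcal/mol; the gap, 0.9 kcal/mol, is too close to call.

From the gas phase to the conductor-like model of toluene the methyl member's barrier moves by -0.3 kcal/mol and the chloro member's by -0.6 kcal/mol; with its sign, as the chloro member's barrier less the methyl member's, the gap reads +1.2 kcal/mol and then +0.9 kcal/mol: a move of 0.3 kcal/mol.

With 3,493 pairs of 3,736 reactions of this class counted, a gap moves by 0.2 kcal/mol in the median where a barrier moves by 0.4 kcal/mol (sizes alone), and by 0.5 kcal/mol or less in eight pairs of ten; the order that is called in the gas phase, in 2,041 pairs, stands in the conductor-like model of toluene in 1,891, is turned round in none and is too close to call in 150; this pair is one of those counted.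

With a further pair of the class in view, the estimate of the gap in the conductor-like model of toluene is the gap in the gas phase, to within 0.5 kcal/mol in eight cases of ten; against a gap's 0.2 kcal/mol, a barrier's own median move is 0.4 kcal/mol: twice as much or more; what is counted is what the change of medium does to a pair's gap, not the error of the continuum model.

With 0.3 kcal/mol, the move of this pair's gap lies within the allowance of 0.5 kcal/mol; and the order that is called in the gas phase cannot be called in the conductor-like model of toluene.

How often such an estimate holds was counted on some computed cases of the class; for further cases it may hold less often.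

B3LYP-D3(BJ)/def2-SVP puts the gas-phase barriers too low: on the same geometries ωB97M-V/def2-TZVP gives 16.6 kcal/mol for the methyl member and 17.5 kcal/mol for the chloro member.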